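`[CH3:5][OH:8].N#Cc1ccc(C[CH:1]=[O:4])cc1`

H5-C1 and H8-O4 have to be made, and H5-C5 and O8-H8 have to be broken, in `[CH3:5][OH:8].N#Cc1ccc(C[CH:1]=[O:4])cc1>>[CH2:5]=[O:8].N#Cc1ccc(C[CH2:1][OH:4])cc1`. As drawn, from left to right, this step is an uncatalysed transfer of two hydrogens from an alcohol to a carbonyl group.

The alcohol is methanol, `[CH3:5][OH:8]`. C5 is its carbon, which carries three hydrogens, H5 among them, and O8 is its oxygen, which carries H8. Nothing else sits on either atom beyond the C5-O8 single bond that joins them. The carbonyl partner is the aldehyde `N#Cc1ccc(C[CH:1]=[O:4])cc1`. C1 is the aldehyde carbon: it carries one hydrogen, a methylene group, and O4 by a double bond. That methylene group links C1 to a benzene ring, a ring of six carbons as drawn. The cyano group stands on the ring carbon opposite the one that bears the chain. Neither the ring nor the cyano group appears among the bonds that change, and the methylene group keeps the ring one atom away from C1.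

As drawn, H5 passes from carbon to carbon, from C5 to C1, and H8 passes from oxygen to oxygen, from O8 to O4. C5-O8 rises to a double bond. C1-O4 drops to a single bond. What is new on the right is formaldehyde, `[CH2:5]=[O:8]`, in which C5 keeps two hydrogens and is doubly bonded to O8, and the alcohol `N#Cc1ccc(C[CH2:1][OH:4])cc1`, in which C1 now bears the former H5 and O4 now bears the former H8.

Geometries from B3LYP-D3(BJ)/def2-SVP; on them electronic energies in the gas phase, barriers from the separated molecules. This step's barrier reads 27.7 kcal/mol at M06-2X/def2-TZVP and 29.3 kcal/mol at ωB97M-V/def2-TZVP, a move by +1.6 kcal/mol. That move has a median of +1.3 kcal/mol in its class (92 steps computed alike) and runs from +0.9 kcal/mol to +1.6 kcal/mol in eight of ten: this step lies at the upper edge of that span. Add the class's median to a barrier at M06-2X/def2-TZVP: in eight of ten or more of these steps the sum lay within 0.4 kcal/mol of the barrier at ωB97M-V/def2-TZVP; on a next step of the class allow for as much. For this step too the sum came within the allowance: 29.0 kcal/mol, 0.3 kcal/mol from its barrier at ωB97M-V/def2-TZVP; without the median added the miss is 1.6 kcal/mol; this step is itself among the 92 steps counted.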